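The forecaster's first thought on seeing the structures would be that a hydrogen is hopping between two neighbours inside a three-membered ring. Let us put it on the board, and we all look at the same thing: `C[C@H]1N[C@H]1[C@@H]1[NH:7][CH2:5]1>>C[C@H]1N[C@H]1[C@@H]1[NH2+:7][CH-:5]1`. We start from `C[C@H]1N[C@H]1[C@H]1[CH2:5][NH:7]1`, two aziridine rings joined by one carbon-carbon bond, one of them carrying a methyl group. In the ring without the methyl group, C5 is a methylene carbon bonded directly to N7. H5 sits on C5. C5-H5 breaks and N7-H5 forms. What we draw at the end is `C[C@H]1N[C@H]1[C@H]1[CH-:5][NH2+:7]1`, with a formal negative charge on C5 and a formal positive charge on N7, which now carries two hydrogens. The three reacting atoms make a ring of three at the transition state, and the other aziridine keeps all its bonds.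

Now the reasoning from the structures alone. The forecaster reasoned that the negative carbon has no group next to it that could spread the charge. It expected the product to lie high above the reactant for that reason. The forecaster argued that a hydrogen bridging two directly bonded atoms would hold both of its bonds long and poorly directed. It expected the barrier to stand somewhat above the reaction energy. The forecaster concluded that a costly product should push the transition state past the midpoint of the path. It pictured C5-H5 as stretched well beyond its normal length there, and it pictured N7-H5 as still forming.

Let us see what the geometry says, and we begin with the hydrogen. The calculation gives C5-H5 at 1.10 Å at the reactant end of the path. At the saddle point it gives 1.16 Å for N7-H5 and 1.41 Å for C5-H5 at the transition state. Once the hydrogen has arrived, we find N7-H5 at 1.02 Å at the product end of the path. As for the course of the transfer, the path runs in one stage.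

Lengths are one ruler, and we want a second one. A word on conventions: charges are IAO charges and bond orders are Wiberg bond orders in the IAO basis, at B3LYP-D3(BJ)/def2-SVP. On that ruler the calculation gives N7-H5 with a bond order of 0.54 at the transition state and C5-H5 with a bond order of 0.36. For the pair as a whole, the two forming and breaking bonds have made 62% of their change in bond order on average.

Where does the charge go while the hydrogen moves? We look at the carbon, for which the calculation gives C5 with a charge of -0.17 e at the reactant end of the path and then C5 with a charge of -0.35 e at the transition state. For the hydrogen we find H5 with a charge of 0.14 e at the reactant end of the path and then H5 with a charge of 0.27 e at the transition state. The nitrogen appears as N7 with a charge of -0.41 e at the reactant end of the path and as N7 with a charge of -0.41 e at the transition state.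

Now we need energies, and again the convention comes in front: what follows is electronic energy at ωB97M-V/def2-TZVP on geometries from B3LYP-D3(BJ)/def2-SVP in the gas phase wherever nothing else is named, with each barrier counted from the minimum at the reactant end of the path. How high does the ylide stand? The calculation gives a reaction energy of 54.9 kcal/mol in electronic energy between the minima at the two ends of the path at ωB97M-V/def2-TZVP//B3LYP-D3(BJ)/def2-SVP in the gas phase. For the climb to the saddle point it gives a 69.0 kcal/mol barrier in electronic energy above the minimum at the reactant end of the path at ωB97M-V/def2-TZVP//B3LYP-D3(BJ)/def2-SVP in the gas phase.

We can now go through the guesses one by one. On the energy: the blind forecast of 62.0 kcal/mol for the barrier in electronic energy above the minimum at the reactant end of the path at ωB97M-V/def2-TZVP//B3LYP-D3(BJ)/def2-SVP in the gas phase came out 7.0 kcal/mol too low. On the bond to nitrogen: the blind forecast of 1.30 Å for N7-H5 at the transition state came out 0.14 Å too long, which counts as a hit. On the bond to carbon: the forecast of 1.40 Å for C5-H5 came out 0.01 Å too short, which counts as a hit. On where the saddle point sits along the path: the blind forecast that the transition state would be late holds: the saddle point is late.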